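`N/[N:6]=[C:5](\N)[C:4](=[O:3])[NH:8]O`

Read the drawing from the carbonyl end: C4 carries the oxygen O3 and the nitrogen N8, N8 carries a hydroxyl group and one hydrogen, and next door C5 carries an amino group and a double bond to N6, which bears a second amino group: `N/[N:6]=[C:5](\N)[C:4](=[O:3])[NH:8]O>>N[N:6]([C:5](N)=[C:4]=[O:3])[NH:8]O`. A nitrogen-nitrogen bond forms, a carbon-nitrogen bond breaks, a carbon-carbon single bond becomes a double bond and a carbon-nitrogen double bond becomes a single bond: this step and the other members of its class, steps that start from one molecule, taken from a public data set and computed anew, share this pattern of bonds. The class takes in which changing bonds share an atom and leaves out all else in a structure; in size the members go up to 9 non-hydrogen atoms. The reactant is one open-chain molecule with no formal charges drawn, a hydroxamic acid group on C4 joined through C4-C5 to an amidrazone unit built on C5 and N6. The product is an isomer of it. N8 exchanges C4 for N6 as its bonding partner: the N8-C4 bond breaks and the N8-N6 bond forms. In the same step C4-C5 rises to a double bond and C5-N6 drops to a single bond. At the saddle point N8, N6, C5 and C4 make up a four-membered ring, with O3 outside it. The product is a ketene: C4 has double bonds to O3 and C5, and it bears no nitrogen. N6 now has three single bonds, to C5, to its amino group and to N8, and a new chain of three nitrogens ends at N8 with its hydroxyl group. Measured from the minimum at the reactant end of the path, the two barriers share one level, B3LYP-D3(BJ)/def2-SVP in the gas phase, which also gave geometries and harmonic frequencies; in this class one molecule passes through the saddle point. A barrier with zero-point energy is the electronic barrier plus the change in the energy that vibrations retain at absolute zero. This step's barrier is 79.9 kcal/mol in electronic energy and 78.4 kcal/mol with zero-point energy: a correction of -1.5 kcal/mol. Among 56 steps of this class the correction runs from -2.8 kcal/mol to -1.5 kcal/mol in four cases of five, with -2.1 kcal/mol as its median; the step told here lies at the upper end of that range. On a further step of the class take 2.1 kcal/mol off the electronic barrier and keep a margin of 0.7 kcal/mol: that held in at least four of five counted steps. For this step the median correction gives 77.8 kcal/mol, the computed barrier 78.4 kcal/mol: a gap of 0.6 kcal/mol, inside the margin.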